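`[H]/N=[C:9](\C)[NH:6][C:3](C(O)O)=[CH2:7]`

Let us begin with the ring in which everything happens. At the transition state the reacting atoms form a ring of four: C9, N6, C3 and C7. Trace it on the reactant, `[H]/N=[C:9](\C)[NH:6][C:3](C(O)O)=[CH2:7]`. You see N6 as the hinge, carrying its hydrogen and bonded on one side to the amidine carbon C9 and on the other to C3. C3 holds the carbon with the two hydroxyl groups and a double bond to the terminal methylene C7. C9 itself bears a methyl group and a double bond to an outer nitrogen, which lies outside the ring.

Now look at the product, `[H]/N=[C:9](\C)[CH2:7]/[C:3](C(O)O)=[N:6]/[H]`. What has moved? The whole amidine carbon, with its methyl group and its outer nitrogen, has left N6 and arrived on C7. Read bond by bond: C9-C7 forms, N6-C9 breaks, N6-C3 rises to a double bond, and C3-C7 drops to a single bond. One bond forms, one breaks, and the double bond shifts across C3.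

That leaves you with questions the drawings cannot answer. How high is the barrier? Where on the path does the transition state lie? Which of the two bonds to C9 has come further there? Does the path run through in a single sweep?

Two conventions, and then we walk. For the energies, the level is B3LYP-D3(BJ)/def2-SVP in the gas phase and the energies are given in electronic energy, unless something else is named; a barrier is counted from the minimum at the reactant end of the path. For the bonds, bond orders are Wiberg bond orders in the IAO basis.

Start at the reactant end and look at how C9 stands between its old partner N6 and its new partner C7: 1% into the stretch of the path in which the bonds change, the electronic energy at B3LYP-D3(BJ)/def2-SVP in the gas phase stands at 9.7 kcal/mol above the minimum at the reactant end of the path; C9-C7 is 2.83 Å long (bond order 0.02), N6-C9 is 1.44 Å long (0.98).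

Where is the top? In the calculation, the transition state comes at 65% of the stretch of the path in which the bonds change. And how does that place look in terms of the bonds themselves? Here judged by how far the bond changes have come, the transition state is central. How high is it? The path's own summit is a barrier in electronic energy above the minimum at the reactant end of the path at B3LYP-D3(BJ)/def2-SVP in the gas phase that comes to 71.5 kcal/mol. Right beside it you can set the second level, which yields a barrier in electronic energy above the minimum at the reactant end of the path at ωB97M-V/def2-TZVP//B3LYP-D3(BJ)/def2-SVP in the gas phase that comes to 71.4 kcal/mol.

Which bond to C9 has changed further at that summit? The computed bond orders say that N6-C9 is further along than C9-C7 at the transition state. You can also ask each bond where its own midpoint lies. For the bond that breaks, N6-C9 reaches half of its change at 60% of the stretch of the path in which the bonds change. For the bond that forms, C9-C7 reaches half of its change at 68% of that stretch. Is there any resting place between them? On that point, the path runs in one stage.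

Finally, step past the summit toward the product and look once again at C9 and its two partners: 75% into the stretch of the path in which the bonds change, the electronic energy at B3LYP-D3(BJ)/def2-SVP in the gas phase stands at 64.5 kcal/mol above the minimum at the reactant end of the path; C9-C7 is 1.87 Å long (bond order 0.65), N6-C9 is 1.99 Å long (0.25).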